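`C/[C:9](O)=[C:7](/N)[C:8](N)=[O:5]`

A: Start with the bonds. One new bond, C9-O5, forms. Nothing is cut outright. Along the chain, C7-C9 drops to a single bond, C8-C7 rises to a double bond, and C8-O5 drops to a single bond.

B: Show me the molecule, with labels.

A: The reactant is `C/[C:9](O)=[C:7](/N)[C:8](N)=[O:5]`. C9 carries a methyl group and a hydroxyl group and is doubly bonded to C7. C7 carries an amino group and is joined to C8, the carbon of the amide group, whose oxygen is O5.

B: So O5, C8, C7 and C9 stand in a row, and the two ends of that row get joined.

A: Yes. The product is `C[C:9]1(O)[O:5][C:8](N)=[C:7]1N`, a ring of four atoms made of exactly these. C9 ends up with four single bonds: to the methyl group, the hydroxyl group, O5 and C7. The double bond of the product lies inside the ring.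

B: And the reacting atoms at the transition state form that same ring of four. Then my questions. How high is the barrier? Where along the bond changes does the transition state lie? How long is the contact between the two chain ends there, and how much bond is in it?

A: Two conventions, then we walk. On the bonding, bond orders are Wiberg bond orders in the IAO basis and charges are IAO charges. On the energies, what follows is electronic energy at B3LYP-D3(BJ)/def2-SVP in the gas phase wherever nothing else is named, with each barrier counted from the minimum at the reactant end of the path.

B: Does the path have any pause in it?

A: The calculation says that the path runs in one stage.

B: Then pick a point on the way up and look at the gap between the carbonyl oxygen and the carbon bearing the hydroxyl group.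

A: The calculation finds that at 27% of the stretch of the path in which the bonds change the electronic energy at B3LYP-D3(BJ)/def2-SVP in the gas phase is 42.9 kcal/mol above the minimum at the reactant end of the path, with C9-O5 at 2.28 Å (bond order 0.15).

B: Next I want the top itself. Same gap, same bond order, and the energy.

A: According to the calculation, at 58% of that stretch the energy is 48.4 kcal/mol, with C9-O5 at 2.01 Å (bond order 0.40).

B: That is the transition state?

A: It is; the transition state comes at 58% of the stretch of the path in which the bonds change.

B: How does that position rank when one judges by the progress of the bonds?

A: Here judged by how far the bond changes have come, the transition state is central.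

B: And the new bond taken alone, where does it pass the midpoint of its own change?

A: In the calculation, C9-O5 reaches half of its change at 59% of the stretch of the path in which the bonds change.

B: I have no separate figures for the three bonds of the chain, so I leave their timing alone. State the barrier as such.

A: The path's own level gives a 48.4 kcal/mol barrier in electronic energy above the minimum at the reactant end of the path at B3LYP-D3(BJ)/def2-SVP in the gas phase.

B: Is there a second opinion on the same geometries?

A: There is, and it gives a 46.3 kcal/mol barrier in electronic energy above the minimum at the reactant end of the path at ωB97M-V/def2-TZVP//B3LYP-D3(BJ)/def2-SVP in the gas phase.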